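`C[CH:1]=[N+:2]=[N-:7].CC(C)[C:4]#[CH:3]`

The diazo compound carries a methyl group and one hydrogen on C1, the carbon of the reacting chain. C1 is bonded to N2, and N2 to N7, the terminal nitrogen, which bears no other group. The alkyne has one hydrogen on C3 and an isopropyl group on C4, and C3 and C4 are joined by the triple bond. The reaction as drawn is `C[CH:1]=[N+:2]=[N-:7].CC(C)[C:4]#[CH:3]>>CC(C)[C:4]1=[CH:3][C@H:1](C)[N:2]=[N:7]1`. As drawn, from left to right, this step is a 1,3-dipolar cycloaddition of a diazo compound to an alkyne.

Throughout, bond orders are Wiberg bond orders in the IAO basis. Two bonds form, C1-C3 and N7-C4. The diazo carbon ends up tied to the alkyne carbon with the hydrogen, and the terminal nitrogen to the alkyne carbon with the isopropyl group. C1-N2 drops to a single bond, and C3-C4 drops to a double bond. The product holds a five-membered ring with two nitrogens side by side, and the methyl group and the isopropyl group both stay on that ring, with C1 as a stereocentre.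

What is open concerns the energy along the path and the place of the transition state on it. The atoms to watch are the two pairs that end up bonded, C1 with C3 and N7 with C4. Energies are given in electronic energy at B3LYP-D3(BJ)/def2-SVP in the gas phase and a barrier is counted from the complex of the two partners, unless something else is named. Where do these pairs stand near the start of the stretch in which the bonds change? In the calculation, the point at 1% of the stretch of the path in which the bonds change has an electronic energy at B3LYP-D3(BJ)/def2-SVP in the gas phase of 8.8 kcal/mol above the complex of the two partners, with 2.61 Å for C1-C3 (bond order 0.06), 2.65 Å for N7-C4 (0.05).

The saddle point holds a ring of five reacting atoms: C1, N2, N7, C4 and C3. How high is the barrier to it? The calculation finds a barrier of 15.6 kcal/mol at B3LYP-D3(BJ)/def2-SVP in the gas phase, in electronic energy, above the complex of the two partners, and beside it stands a barrier of 17.6 kcal/mol at ωB97M-V/def2-TZVP//B3LYP-D3(BJ)/def2-SVP in the gas phase, in electronic energy, above the complex of the two partners.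

Where does the transition state lie? On the path, 29% of the stretch of the path in which the bonds change lies before the transition state. Early or late is judged here by the bond orders: on average the two forming bonds have come 25% of their way at the transition state (early under 40%, late over 60%), which makes it early; the place on the way, in per cent of the stretch, is a second measure.

Along the path the bonds change in one stage. The bonds to look at are C1-C3 and N7-C4. Here, the point at 75% of the stretch of the path in which the bonds change has an electronic energy at B3LYP-D3(BJ)/def2-SVP in the gas phase of 19.9 kcal/mol below the complex of the two partners, with 1.66 Å for C1-C3 (bond order 0.92), 1.92 Å for N7-C4 (0.74). The path goes on beyond the point at 75% of that stretch: the energy there is still 32.9 kcal/mol above the minimum at the product end of the path. The calculation gives a reaction energy of -52.8 kcal/mol at B3LYP-D3(BJ)/def2-SVP in the gas phase, in electronic energy, between the minima at the two ends of the path.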